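The bonds to make in `Cl[C:8]([CH:1]=[C:4]=[O:7])=[O:10].C[Si](C)(C)[C:6]#[CH:9]>>C[Si](C)(C)[c:6]1[c:4](=[O:7])[cH:1][c:8](Cl)[o:10][cH:9]1` are O10-C9 and C4-C6. The step drawn here, read from left to right, is a [4+2] cycloaddition of an alpha-oxoketene with an alkyne to a 4H-pyran-4-one. `[O:7]=[C:4]=[CH:1][C:8](=[O:10])Cl` is the ketene: C4 is the central carbon of the ketene unit, double-bonded to O7 and to C1. C1 carries one hydrogen and is attached to C8, the acid chloride carbon, which holds the chlorine and is double-bonded to O10. `[CH:9]#[C:6][Si](C)(C)C` is the alkyne, with a trimethylsilyl group on C6 and a hydrogen on C9. The new bond C4-C6 joins the central ketene carbon to the silyl-bearing alkyne carbon. The new bond O10-C9 joins the acid chloride oxygen to the alkyne carbon that bears hydrogen. O10-C8 drops to a single bond, C8-C1 rises to a double bond, C1-C4 drops to a single bond, and the triple bond C9-C6 becomes a double bond. `C[Si](C)(C)[c:6]1[cH:9][o:10][c:8](Cl)[cH:1][c:4]1=[O:7]` has a six-membered ring of C6, C4, C1, C8, O10 and C9, in which O10 is the ring oxygen and the silyl group stands on the carbon next to the carbonyl carbon C4. Barriers are told in electronic energy, at B3LYP-D3(BJ)/def2-SVP; the zero of every barrier is the separated molecules; a solvent model enters by single points alone, on the geometries optimised in the gas phase. For this step a barrier of 12.5 kcal/mol in the gas phase stands beside one of 13.5 kcal/mol in a conductor-like polarizable continuum model of toluene, a shift of +1.0 kcal/mol with the change of medium. With 277 steps of this class counted, the same change of medium shifts the barrier by +1.4 kcal/mol in the median, and by +0.8 kcal/mol to +1.8 kcal/mol in eight of ten; this step, itself counted, lies within that span. If a further step of this class is in question, add 1.4 kcal/mol to its barrier in the gas phase to estimate the one in the conductor-like model of toluene; the margin on that is 0.6 kcal/mol, the span's greatest distance from the median; the margin is as wide as the shift scatters in the class and says nothing of a model's accuracy. With this step's own numbers the rule reads 12.5 kcal/mol plus 1.4 kcal/mol, or 13.9 kcal/mol, beside 13.5 kcal/mol computed in the conductor-like model of toluene, so that 0.4 kcal/mol lies between the two, inside the margin; with nothing added the gap would be 1.0 kcal/mol. On the same geometries the more reliable ωB97M-V/def2-TZVP gives this step a gas-phase barrier of 20.0 kcal/mol.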